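`COC(=O)C[N+:6](=[CH2:2])[O-:7].CC(=O)O[CH:8]=[CH2:1]`

I start with the drawing. C2 is a methylene end, double-bonded to N6. N6 carries the formal positive charge, and O7 on it carries the formal negative one. N6 also bears a methylene group that leads on to a methyl ester. On the other molecule, C1 is a methylene end as well, double-bonded to C8. C8 bears the acetoxy group through its oxygen. The whole step is `COC(=O)C[N+:6](=[CH2:2])[O-:7].CC(=O)O[CH:8]=[CH2:1]>>COC(=O)C[N:6]1[CH2:2][CH2:1][C@@H:8](OC(C)=O)[O:7]1`. As drawn, from left to right, this step is a 1,3-dipolar cycloaddition of a nitrone to an alkene. C2-C1 forms. O7-C8 forms. The atoms N6, C2, C1, C8 and O7 now make a five-membered ring, and the acetoxy group stays on C8. C2-N6 drops to a single bond, and C1-C8 drops to a single bond.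

A forecaster reasoned from these structures alone. The forecaster judged the pairing electronically matched. The forecaster thought the unsubstituted C2 would leave the approach open. It reasoned that dispersion between the ester and acetoxy groups would trim the barrier. On the energy of the step the forecaster reasoned that two pi bonds would become two sigma bonds, one of them a carbon-carbon bond. It thought the new ring would contain a weak nitrogen-oxygen single bond. It reasoned that C8 would gain extra stabilization from its two oxygens. The forecaster concluded that the step should be strongly downhill.

Now I need a convention: unless something else is named, an energy here is an electronic energy at ωB97M-V/def2-TZVP on geometries from B3LYP-D3(BJ)/def2-SVP in the gas phase and a barrier is counted from the separated molecules. The calculation puts the saddle point at a barrier of 9.3 kcal/mol above the separated molecules, in electronic energy at ωB97M-V/def2-TZVP//B3LYP-D3(BJ)/def2-SVP in the gas phase. The blind forecast of 15.0 kcal/mol for the barrier in electronic energy above the separated molecules at ωB97M-V/def2-TZVP//B3LYP-D3(BJ)/def2-SVP in the gas phase was 5.7 kcal/mol too high.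

I commit to a second zero next. The reactant end of the path is the complex of the two partners. The climb from it comes to a barrier of 15.6 kcal/mol above the complex of the two partners, in electronic energy at ωB97M-V/def2-TZVP//B3LYP-D3(BJ)/def2-SVP in the gas phase. Now I ask how far apart the two zeros lie. Counted from the complex of the two partners the barrier in electronic energy at B3LYP-D3(BJ)/def2-SVP in the gas phase is 9.8 kcal/mol higher than counted from the separated molecules. One caution: in a basis of this size each partner borrows the other's basis functions once the two are close, which lowers the complex and the transition state by a few kcal/mol against the separated molecules (basis-set superposition).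

Next I keep the geometries and change the method. The barrier in electronic energy above the separated molecules in the gas phase, always with the saddle point and the minima on both sides as optimised at B3LYP-D3(BJ)/def2-SVP, comes to 3.9 kcal/mol at B3LYP-D3(BJ)/def2-SVP, 3.5 kcal/mol at B3LYP-D3(BJ)/6-31G(d), 5.7 kcal/mol at M06-2X/6-31G(d), 10.0 kcal/mol at M06-2X/def2-TZVP and 9.3 kcal/mol at ωB97M-V/def2-TZVP. I take the shifts one at a time. For the first, with B3LYP-D3(BJ)/def2-SVP as the reference, B3LYP-D3(BJ)/6-31G(d)//B3LYP-D3(BJ)/def2-SVP moves the barrier, counted from the separated molecules, by no more than 0.4 kcal/mol, in electronic energy in the gas phase: the two values count as about the same. For the second, with B3LYP-D3(BJ)/def2-SVP as the reference, M06-2X/6-31G(d)//B3LYP-D3(BJ)/def2-SVP gives a barrier, counted from the separated molecules, that is 1.8 kcal/mol higher, in electronic energy in the gas phase. For the third, with B3LYP-D3(BJ)/def2-SVP as the reference, M06-2X/def2-TZVP//B3LYP-D3(BJ)/def2-SVP gives a barrier, counted from the separated molecules, that is 6.1 kcal/mol higher, in electronic energy in the gas phase.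

Now I turn to where the step ends. The separate molecules give a -42.8 kcal/mol reaction energy between the separate, relaxed molecules of the two sides, in electronic energy at ωB97M-V/def2-TZVP//B3LYP-D3(BJ)/def2-SVP in the gas phase. The blind forecast of -30.0 kcal/mol for the reaction energy in electronic energy between the separate, relaxed molecules of the two sides at ωB97M-V/def2-TZVP//B3LYP-D3(BJ)/def2-SVP in the gas phase was 12.8 kcal/mol too high. The path itself holds a -35.9 kcal/mol reaction energy between the minima at the two ends of the path, in electronic energy at ωB97M-V/def2-TZVP//B3LYP-D3(BJ)/def2-SVP in the gas phase. Its minima also give a -28.6 kcal/mol reaction energy between the minima at the two ends of the path, in electronic energy at B3LYP-D3(BJ)/def2-SVP in the gas phase.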